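Structures first. `COc1ccccc1[C:3]1=[CH:7][C@H:6](C)[N:9]=[N:4][CH2:5]1>>COc1ccccc1[C:3](/[CH:7]=[CH:6]\C)=[CH2:5].[N:9]#[N:4]` The drawn ring has six atoms. Going round it, I meet C3, C7, C6, N9, N4 and C5. C6 carries a methyl group and one hydrogen, and it is bonded to N9. C5 carries two hydrogens, and it is bonded to N4. C3 sits next to C5 and carries an ortho-methoxyphenyl group.

Now the bond changes. Two bonds break: C6-N9 and C5-N4. N4-N9 ends as the triple bond of dinitrogen. C7-C3 drops to a single bond. C6-C7 rises to a double bond, and so does C3-C5.

As drawn, from left to right, this step is a retro-Diels-Alder loss of dinitrogen from a 3,6-dihydropyridazine to a diene.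

I fix the footing. The saddle point and the minima on both sides were optimised at B3LYP-D3(BJ)/def2-SVP. Every other level here is a single point on those geometries. How high is the barrier at the geometry's own level? What is the reaction energy? How far does each number differ from level to level? I leave these open and take them in turn.

What follows is electronic energy at B3LYP-D3(BJ)/def2-SVP in the gas phase wherever nothing else is named, with each barrier counted from the reactant at its lowest located minimum. The climb to the saddle point comes to a barrier of 16.2 kcal/mol in electronic energy above the reactant at its lowest located minimum at B3LYP-D3(BJ)/def2-SVP in the gas phase. For the loss of dinitrogen overall, I note a reaction energy in electronic energy between the separate, relaxed molecules of the two sides at B3LYP-D3(BJ)/def2-SVP in the gas phase that comes to -27.2 kcal/mol.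

Now the other levels, name by name. I start with M06-2X/6-31G(d). Here the saddle point stands at a barrier of 19.5 kcal/mol in electronic energy above the reactant at its lowest located minimum at M06-2X/6-31G(d)//B3LYP-D3(BJ)/def2-SVP in the gas phase. The two sides of the step are separated by a reaction energy in electronic energy between the separate, relaxed molecules of the two sides at M06-2X/6-31G(d)//B3LYP-D3(BJ)/def2-SVP in the gas phase that comes to -26.5 kcal/mol. In electronic energy in the gas phase, the change from B3LYP-D3(BJ)/def2-SVP to M06-2X/6-31G(d)//B3LYP-D3(BJ)/def2-SVP raises the barrier, counted from the reactant at its lowest located minimum, by 3.3 kcal/mol.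

I go on to ωB97X-D/6-311+G(d,p). The saddle point now stands at a barrier of 20.7 kcal/mol in electronic energy above the reactant at its lowest located minimum at ωB97X-D/6-311+G(d,p)//B3LYP-D3(BJ)/def2-SVP in the gas phase. The step as a whole shows a reaction energy in electronic energy between the separate, relaxed molecules of the two sides at ωB97X-D/6-311+G(d,p)//B3LYP-D3(BJ)/def2-SVP in the gas phase that comes to -29.2 kcal/mol. In electronic energy in the gas phase, the change from B3LYP-D3(BJ)/def2-SVP to ωB97X-D/6-311+G(d,p)//B3LYP-D3(BJ)/def2-SVP raises the barrier, counted from the reactant at its lowest located minimum, by 4.5 kcal/mol.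

Two names remain, PBE0-D3(BJ)/def2-TZVP and ωB97M-V/def2-TZVP. They share a basis set. I keep them side by side.

I write down a barrier of 19.0 kcal/mol in electronic energy above the reactant at its lowest located minimum at PBE0-D3(BJ)/def2-TZVP//B3LYP-D3(BJ)/def2-SVP in the gas phase. Beside it goes a reaction energy in electronic energy between the separate, relaxed molecules of the two sides at PBE0-D3(BJ)/def2-TZVP//B3LYP-D3(BJ)/def2-SVP in the gas phase that comes to -23.5 kcal/mol. In electronic energy in the gas phase, the change from B3LYP-D3(BJ)/def2-SVP to PBE0-D3(BJ)/def2-TZVP//B3LYP-D3(BJ)/def2-SVP raises the barrier, counted from the reactant at its lowest located minimum, by 2.8 kcal/mol.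

One name is left. The saddle point stands at a barrier of 20.1 kcal/mol in electronic energy above the reactant at its lowest located minimum at ωB97M-V/def2-TZVP//B3LYP-D3(BJ)/def2-SVP in the gas phase. For the two sides I note a reaction energy in electronic energy between the separate, relaxed molecules of the two sides at ωB97M-V/def2-TZVP//B3LYP-D3(BJ)/def2-SVP in the gas phase that comes to -31.8 kcal/mol. In electronic energy in the gas phase, the change from B3LYP-D3(BJ)/def2-SVP to ωB97M-V/def2-TZVP//B3LYP-D3(BJ)/def2-SVP raises the barrier, counted from the reactant at its lowest located minimum, by 3.9 kcal/mol.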